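The methoxy member: `CO[C:10]1=[C:6](Cl)[C:9](=[O:5])[C:7](=[O:2])[O:3]1>>CO[C:10]([C:6](Cl)=[C:9]=[O:5])=[O:3].[C-:7]#[O+:2]`. The isopropyl member: `CC(C)[C:10]1=[C:6](Cl)[C:9](=[O:5])[C:7](=[O:2])[O:3]1>>CC(C)[C:10]([C:6](Cl)=[C:9]=[O:5])=[O:3].[C-:7]#[O+:2]`.

Read from left to right, both reactions drawn here are of one class: each is a loss of carbon monoxide from a furan-2,3-dione to an alpha-oxoketene.

The single change between the two structures is the group on C10: a methoxy group, bound through its oxygen, in the methoxy member, and an isopropyl group, bound through a carbon, in the isopropyl member. Each reactant is a five-membered ring of one oxygen and four carbons. Around that ring run O3, C7, C9, C6 and C10. A double bond joins C10 and C6, C6 bears a chlorine, and the adjacent ring carbons C9 and C7 carry the carbonyl oxygens O5 and O2. In both reactions, O3-C7 and C7-C9 break, and no new bond forms between atoms that were previously unconnected. O3-C10 rises to a double bond, C6-C10 drops to a single bond, C9-C6 rises to a double bond, and C7-O2 rises to a triple bond. C10 stands at neither end of a breaking bond; it is bonded directly to O3, an end of O3-C7, which places the changed group next to a bond that breaks. The products are carbon monoxide, made up of C7 and O2, and an open-chain alpha-oxoketene in which C10 is a carbonyl carbon bearing the methoxy or isopropyl group.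

The barriers are given in electronic energy, in the gas phase; the geometries come from B3LYP-D3(BJ)/def2-SVP for both levels; gaps of 1.0 kcal/mol or less are left uncalled; a barrier means, for both members, the height above the reactant at its lowest located minimum. The methoxy member's barrier stands at 20.5 kcal/mol and the isopropyl member's at 31.9 kcal/mol at M06-2X/def2-TZVP; the gap is 11.4 kcal/mol, and the lower barrier is the methoxy member's. The barriers at ωB97M-V/def2-TZVP are 19.5 kcal/mol for the methoxy member and 31.0 kcal/mol for the isopropyl member: the methoxy member has the lower barrier, by 11.5 kcal/mol. Set against M06-2X/def2-TZVP, ωB97M-V/def2-TZVP moves the methoxy member's barrier by -1.0 kcal/mol and the isopropyl member's by -0.9 kcal/mol; the isopropyl member's barrier less the methoxy member's makes a gap of +11.4 kcal/mol before the change and of +11.5 kcal/mol after, a move of 0.1 kcal/mol. For the 345 pairs counted in this class, which 238 reactions make up, the sizes of the moves have these medians: 1.2 kcal/mol for a barrier, 0.2 kcal/mol for a gap; for eight of ten gaps the move is 0.6 kcal/mol or less; counted over the 196 pairs whose gap is called at M06-2X/def2-TZVP: the same order at ωB97M-V/def2-TZVP in 186, the other order in none, too close to call in 10; the count takes in this pair too. With a further pair of the class in view, the gap at ωB97M-V/def2-TZVP is estimated as the gap at M06-2X/def2-TZVP, plus or minus 0.6 kcal/mol in eight cases of ten; the barriers themselves move at least twice as far: 1.2 kcal/mol in the median against 0.2 kcal/mol; what is counted is what the change of level does to a pair's gap, not the error of either level. Here the gap moves by 0.1 kcal/mol, which is within the allowance of 0.6 kcal/mol; and the order stands: the lower barrier is the methoxy member's at M06-2X/def2-TZVP and at ωB97M-V/def2-TZVP.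

How often such an estimate holds was counted on some computed cases of the class; for further cases it may hold less often.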